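Notes to self on the bromonitrile oxide plus enaminone step. Start from what is drawn. The dipole `Br[C:4]#[N+:8][O-:7]` carries bromine on C4, and O7 sits at the other end with the formal negative charge, N8 in between with the positive one. In the alkene `CC(=O)/[CH:3]=[CH:5]/N(C)C`, C3 bears the acetyl group and C5 bears the dimethylamino group. C4-C5 forms and O7-C3 forms in the same step. The product `CC(=O)[C@H:3]1[O:7][N:8]=[C:4](Br)[C@@H:5]1N(C)C` therefore holds a five-membered ring, with the acetyl and amino groups on neighbouring ring carbons.

Before any energies, the outside view. The forecaster reasoned that the amino group pushes electron density along the double bond toward the acetyl-bearing carbon. It thought that the amino-bearing carbon would pair naturally with the bromine-bearing dipole carbon, while the oxygen would close onto the other end, but this mistakes the polarity: the two paired carbons are both electrophilic ends, and the amino-bearing carbon's natural partner is the nucleophilic oxygen. On that mistaken premise, the drawn pairing was expected to keep the climb small compared with a plain alkene. For the overall energy, the forecaster argued that trading two pi bonds for two sigma bonds should release a lot. It reasoned that the loss of conjugation between the amine and the carbonyl would take some of that back.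

Convention for these notes: unless something else is named, an energy here is an electronic energy at ωB97M-V/def2-TZVP on geometries from B3LYP-D3(BJ)/def2-SVP in the gas phase, and a barrier is counted from the separated molecules. For the saddle point, a ring of five reacting atoms with the acetyl carbonyl group s-cis to the reacting double bond beside it, the calculation gives a 14.7 kcal/mol barrier in electronic energy above the separated molecules at ωB97M-V/def2-TZVP//B3LYP-D3(BJ)/def2-SVP in the gas phase. The blind forecast of 9.0 kcal/mol for the barrier in electronic energy above the separated molecules at ωB97M-V/def2-TZVP//B3LYP-D3(BJ)/def2-SVP in the gas phase was 5.7 kcal/mol too low. The product side comes out with a -45.3 kcal/mol reaction energy in electronic energy between the separate, relaxed molecules of the two sides at ωB97M-V/def2-TZVP//B3LYP-D3(BJ)/def2-SVP in the gas phase. On that number, the blind forecast of -40.0 kcal/mol for the reaction energy in electronic energy between the separate, relaxed molecules of the two sides at ωB97M-V/def2-TZVP//B3LYP-D3(BJ)/def2-SVP in the gas phase was 5.3 kcal/mol too high.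

Now the starting point of the count. The two partners form a complex, and from there the same saddle point shows a 20.8 kcal/mol barrier in electronic energy above the complex of the two partners at ωB97M-V/def2-TZVP//B3LYP-D3(BJ)/def2-SVP in the gas phase. At the geometry's own level, counted from the complex of the two partners the barrier in electronic energy at B3LYP-D3(BJ)/def2-SVP in the gas phase is 8.2 kcal/mol higher than counted from the separated molecules. One caution: in a basis of this size each partner borrows the other's basis functions once the two are close, which lowers the complex and the transition state by a few kcal/mol against the separated molecules (basis-set superposition).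

Then the level, with geometries kept fixed: on the geometries optimised at B3LYP-D3(BJ)/def2-SVP, the saddle point's and those of the minima on both sides, the barrier in electronic energy above the separated molecules in the gas phase comes to 9.0 kcal/mol at B3LYP-D3(BJ)/def2-SVP, 14.5 kcal/mol at B3LYP/6-31G(d), 17.5 kcal/mol at ωB97X-D/def2-TZVP and 14.7 kcal/mol at ωB97M-V/def2-TZVP. Written as shifts, set against B3LYP-D3(BJ)/def2-SVP, B3LYP/6-31G(d)//B3LYP-D3(BJ)/def2-SVP raises the barrier, counted from the separated molecules, by 5.6 kcal/mol, both in electronic energy in the gas phase. Likewise, set against B3LYP-D3(BJ)/def2-SVP, ωB97X-D/def2-TZVP//B3LYP-D3(BJ)/def2-SVP raises the barrier, counted from the separated molecules, by 8.5 kcal/mol, both in electronic energy in the gas phase.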